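Methyl groups on two nitrogens, a bromophenyl ring on the third nitrogen, and a trifluoromethyl group on one alkyne carbon: those are the neighbours of the reacting atoms in `C/[N:9]=[N+:8](\C)[N-:1]c1ccc(Br)cc1.FC(F)(F)[C:3]#[CH:5]>>C[N:9]1[N:8](C)[N:1](c2ccc(Br)cc2)[CH:5]=[C:3]1C(F)(F)F`. As drawn, from left to right, this step is a 1,3-dipolar cycloaddition of an azimine to an alkyne.

The azimine is an open chain of three nitrogens: N9, N8 and N1. N9 carries a methyl group and is drawn with a double bond to N8. N8, the middle nitrogen, carries the second methyl group and the formal plus charge. N1, at the other end of the chain, carries the formal minus charge and the phenyl ring, and the bromine stands para to N1 on that ring. The alkyne has a triple bond between C3 and C5. C3 bears the trifluoromethyl group and C5 bears a hydrogen.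

The drawing pairs the two ends of the nitrogen chain with the two alkyne carbons in one particular way: the methyl-bearing end N9 bonds to C3, the carbon with the trifluoromethyl group, and the aryl-bearing end N1 bonds to C5, the carbon with the hydrogen. Two bonds form in this step: N9-C3 and N1-C5. N9-N8 drops to a single bond. C3-C5 drops from a triple to a double bond. N8-N1 is drawn as a single bond on both sides of the arrow.

The product has a new ring of five atoms with three nitrogens in a row, and it carries no formal charges as drawn. The one double bond of this ring lies between C3 and C5, and every substituent of the two starting molecules stays on its original atom.

Counted from the separated molecules; in this class two molecules meet at the saddle point; all at B3LYP-D3(BJ)/def2-SVP, geometries and harmonic frequencies too, as ideal gases at 298.15 K and 1 atm each. A Gibbs free energy of activation adds to the electronic barrier the changes in zero-point energy, thermal enthalpy and, times minus the temperature, entropy. A correction of +13.2 kcal/mol leads from 7.2 kcal/mol in electronic energy to 20.4 kcal/mol in free energy. The entropy term alone comes to +12.8 kcal/mol: at the saddle point two molecules move as one unit, and free motion has turned into vibration. Four in five of 338 counted reactions of the class show a correction from +12.1 kcal/mol to +14.7 kcal/mol, median +13.7 kcal/mol; here it lies inside that range. For a further reaction of the class: its electronic barrier plus 13.7 kcal/mol, margin 1.6 kcal/mol: enough in at least four of five counted reactions. Here: 7.2 kcal/mol plus 13.7 kcal/mol makes 20.9 kcal/mol, against 20.4 kcal/mol computed: 0.5 kcal/mol apart, inside the margin.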